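The forecaster saw the drawn structures, the list of bonds that change and the setting of the calculation; it saw no energy and no length. The structures are those of the reaction as drawn: `O(C(=O)[C@H](C(O)=O)[C@H]([C@](OCC(F)(F)F)([NH+:2]1CCCC1)[O-:8])OC(c1cscc1)=O)c1cscc1.c1[c:6]([nH:10]ccc1)=[O:1]>>c1sccc1C(=O)O[C@H]([C@H](C(Oc1cscc1)=O)C(O)=O)[C@@]([N:2]1CCCC1)(OCC(F)(F)F)[OH:8].[n:10]1[c:6](cccc1)[OH:1]`. The change drawn is a proton relay via 2-pyridone that turns a zwitterionic tetrahedral adduct into the neutral form. In the substrate, O8 carries a formal negative charge and N2 carries a formal positive charge together with H2. One carbon bears both O8 and N2, and that carbon also bears a trifluoroethoxy group. In the pyridone, N10 bears H10 and C6 bears O1 as a carbonyl oxygen. Two bonds form, O8-H10 and H2-O1, and two bonds break, N2-H2 and N10-H10. O1-C6 falls to a single bond. In the products, the former H10 sits on O8, the former H2 sits on O1, and N10 bears no hydrogen.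

The forecaster reasoned that the separated charges of the zwitterion would be very poorly stabilised. It concluded that removing them should release a large amount of energy. The forecaster assumed that the trifluoroethoxy group and the acyloxy substituent would make the ammonium proton more acidic and weaken the alkoxide somewhat. It inferred that O8 should remain a strong base and N2-H2 a strong acid. The forecaster judged the cost of reaching the hydroxy tautomer to be small beside that gain. The step should therefore be strongly downhill, and its transition state should be early with a small barrier. Zero-point loss in the transferring modes should reduce the barrier further. The forecaster pictured an early transfer of H2. N2-H2 should be stretched at the transition state, and H2 should stay closer to N2 than to O1.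

The neural network potential OrbMol v2 gave both geometries and energies. Counting starts at the reactant-side minimum, in gas-phase free energy (298 K and 1 atm, low modes after Grimme), if nothing else is said; at the start of the path the molecules form a single complex. For the step as a whole, the calculation arrives at a reaction energy of -1.1 kcal/mol from the first minimum to the last, where the products lie together as one complex. At this level, and from complex to complex, the step is less downhill than the forecaster expected. This step has a barrier that comes to 1.9 kcal/mol; the blind guess of 3.0 kcal/mol for the barrier was 1.1 kcal/mol too high. The path was traced from one initial conformer.

The geometry comes next, beginning with H10. The bond orders are Wiberg values, taken from GFN2-xTB. The optimised reactant has N10-H10 at 1.04 Å at the path's reactant end. The saddle point shows N10-H10 at 1.16 Å in the transition structure and an O8-H10 distance of 1.34 Å in the transition state. The product has an O8-H10 length of 1.00 Å in the path's last minimum. In terms of bonding, the saddle point carries N10-H10 with a bond order of 0.59 in the transition state and O8-H10 with a bond order of 0.29. The pyridone ring contributes O1-C6 with a bond order of 1.29.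

The other proton is H2. Its reactant structure has N2-H2 of length 1.05 Å at the reactant end of the path, and the product structure has H2-O1 at 1.00 Å at the path's product end. The bonding around H2 at the transition state comprises N2-H2 with a bond order of 0.32 at the saddle point and H2-O1 with a bond order of 0.55. The saddle point geometry has N2-H2 at 1.39 Å at the saddle point, and the guess of 1.20 Å for N2-H2 ended up 0.19 Å too short. On the oxygen side of this proton stands an H2-O1 distance of 1.13 Å at the saddle; the forecast of 1.35 Å for H2-O1 ended up 0.22 Å too long. The potential mimics ωB97M-V/def2-TZVPD. To agree with DFT on similar steps, the energy of the saddle point was lowered by three tenths of a kcal/mol.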